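The forecaster could see the drawn structures, the list of bonds that change, and the level and medium of the calculation; no number from that calculation was in view. The reactant is `[H]/N=[C:5](/[O:9]C)[NH:2][C:4]#N`, and the products are `C[O:9][C:4]#N` and `N=[C:5]=[NH:2]`. In the reactant C5 carries the methoxy oxygen O9, an imino nitrogen and N2, and N2 carries the cyano carbon C4. In the products O9 sits on C4, and C5 keeps its two nitrogens. Between these pictures O9-C4 forms, N2-C4 breaks and C5-O9 breaks. The four reacting atoms C5, O9, C4 and N2 make up a ring of four atoms at the transition state.

The forecaster reasoned that a ring of four centres would be an awkward arrangement for the orbitals involved, so that the barrier should be high. It reasoned that bending the cyano group out of line as the oxygen approaches would cost energy. The forecaster judged both products to be less stable than the reactant, so that the step should run against the energy. The forecaster inferred that the transition state would then be late. The breaking N2-C4 bond was expected to be considerably stretched there, and the forming O9-C4 contact was expected to be somewhat shorter than that.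

The geometry comes next. The calculation gives O9-C4 at 1.55 Å and N2-C4 at 1.51 Å and C5-O9 at 1.95 Å at the transition state. For the electronic side a definition is needed: by bond order is meant the Wiberg bond order in the IAO basis, by charge the IAO charge, at B3LYP-D3(BJ)/def2-SVP on the data set's geometries. On these terms the calculation gives a bond order of 0.66 for O9-C4 at the transition state and a bond order of 0.78 for N2-C4. Beside them stand a bond order of 0.32 for C5-O9 and a bond order of 1.43 for N2-C5. On how far each bond has changed: O9-C4 stands at 56% of its change in bond order, and N2-C4 stands at 28% of its change in bond order. For the third bond, C5-O9 stands at 70% of its change in bond order. Over the whole set, on average the three forming and breaking bonds stand at 51% of their change in bond order. The charges in the ring of four are given as C5 with a charge of 0.42 e and O9 with a charge of -0.37 e.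

The energies need a convention: barriers are counted from the reactant as the data set optimised it on its own; unless something else is named they are given in electronic energy, in the gas phase, at B3LYP-D3/TZVP. The energies are the RGD1 data set's own, at B3LYP-D3/TZVP; the set assigned the saddle point to this reaction with a trained classifier and reports no path followed from it at a DFT level; bond orders and charges are ours, at B3LYP-D3(BJ)/def2-SVP on the data set's geometries. For the height of the saddle point the calculation gives a barrier in electronic energy at B3LYP-D3/TZVP in the gas phase (above the reactant as the data set optimised it on its own) that comes to 70.6 kcal/mol. For the balance of the two sides it gives a reaction energy in electronic energy at B3LYP-D3/TZVP in the gas phase (between the molecules of the two sides, each as the data set optimised it on its own) that comes to 24.9 kcal/mol. For the way back it gives a reverse barrier of 45.7 kcal/mol in electronic energy at B3LYP-D3/TZVP in the gas phase (above the separate products, each as the data set optimised it on its own).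

The verdicts can now be taken item by item. On the barrier: the blind forecast of 40.0 kcal/mol for the barrier in electronic energy at B3LYP-D3/TZVP in the gas phase (above the reactant as the data set optimised it on its own) came out 30.6 kcal/mol too low. On the forming bond: the blind forecast of 1.85 Å for O9-C4 at the transition state came out 0.30 Å too long. On the breaking bond: the forecast of 1.95 Å for N2-C4 came out 0.44 Å too long. On the position of the saddle point: the blind forecast that the transition state would be late does not hold: the saddle point is central.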